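How high is the climb in this step, and how close did a forecast from the bare structures come to it?

Let us begin with what the forecaster could see, and what not. It saw the structures, the bonds that change, the level and the medium, and it saw no number of the calculation. Put yourself in its seat and read the same drawing: `C[C:6]#[N:5].[H]/N=[CH:4]\[CH:2]=N\[H]>>[H]\N=[CH:4]/[N:5]=[C:6](C)\[CH:2]=N\[H]`. Partner A is `[H]/N=[CH:4]\[CH:2]=N\[H]`, which bears C2 and C4, and partner B is `C[C:6]#[N:5]`, which bears N5 and C6.

Walk along the drawing slowly. In partner A, C2 and C4 are joined by a single bond, and each of them carries a double bond to a nitrogen. In partner B, C6 is triple-bonded to N5 and also carries the methyl group. C6-C2 forms and N5-C4 forms, while C4-C2 breaks, and C6-N5 goes from triple to double in the drawing. The chain of the product runs C4, N5, C6, C2, and the methyl group stays on C6. Those four atoms form a ring at the transition state.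

Now the forecaster's line of thought. The forecaster reasoned that a metal-free exchange of this kind should be demanding. It reasoned that stretching C4-C2 would cost sigma-bond strength and delocalization energy. It argued that the nitrile pi system would offer little help. The forecaster judged that the cyclic arrangement would force poor overlap. The forecaster inferred its figure for the barrier from these costs. The forecaster thought that coupled bond making and bond breaking should place the transition state at the centre of the path. It expected C4-C2 to be stretched there. It expected the forming C6-C2 to be somewhat longer, and it reasoned that the new bond should stand at a slightly earlier stage than the rupture of the old one.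

With that in hand, turn to the calculation. The level is ωB97M-V/def2-TZVP//B3LYP-D3(BJ)/def2-SVP in the gas phase and the energies are given in electronic energy, unless something else is named; a barrier is counted from the separated molecules. In the calculation, with the saddle point and the minima on both sides kept as optimised at B3LYP-D3(BJ)/def2-SVP, the barrier in electronic energy above the separated molecules in the gas phase comes to 90.0 kcal/mol at B3LYP-D3(BJ)/def2-SVP, 93.7 kcal/mol at M06-2X/def2-TZVP and 95.0 kcal/mol at ωB97M-V/def2-TZVP. For the height of the climb, the blind forecast of 56.0 kcal/mol for the barrier in electronic energy above the separated molecules at ωB97M-V/def2-TZVP//B3LYP-D3(BJ)/def2-SVP in the gas phase was 39.0 kcal/mol too low.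

What do the two partners pay at the saddle point? The electronic distortion energy of partner A at B3LYP-D3(BJ)/def2-SVP in the gas phase, 56.5 kcal/mol, is larger than that of partner B, 15.4 kcal/mol. Next comes an electronic interaction energy of 18.0 kcal/mol between the two distorted partners at the transition state at B3LYP-D3(BJ)/def2-SVP in the gas phase. On the orbital side, the gap from the HOMO of partner B to the LUMO of partner A at B3LYP-D3(BJ)/def2-SVP, 7.0 eV, is smaller than the gap from the HOMO of partner A to the LUMO of partner B at B3LYP-D3(BJ)/def2-SVP, 8.2 eV.

Before we look at the bonds, one convention needs stating. Charges are IAO charges and bond orders are Wiberg bond orders in the IAO basis, at B3LYP-D3(BJ)/def2-SVP. Charge moves between the partners as well: partner A has given up 0.05 e of charge at the transition state, and partner B has taken up 0.05 e of charge at the transition state.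

Now take the bonds one at a time, starting with the one that breaks. It begins as C4-C2 at 1.50 Å at the reactant end of the path and reaches C4-C2 at 1.94 Å at the transition state. The forecast of 2.05 Å for C4-C2 was 0.11 Å too long, which counts as a hit. The new carbon-carbon bond ends up as C6-C2 at 1.50 Å at the product end of the path, and the optimised structure has C6-C2 at 1.94 Å at the transition state. For this bond, the forecast of 2.15 Å for C6-C2 was 0.21 Å too long. The new carbon-nitrogen bond shows N5-C4 at 1.88 Å and N5-C4 at 1.39 Å at the product end of the path.

How far has each bond come by the saddle point? There the computed bond orders are a bond order of 0.40 for C6-C2 at the transition state, a bond order of 0.40 for N5-C4 and a bond order of 0.41 for C4-C2. The triple bond of partner B stands with a bond order of 2.24 for C6-N5. The path has a single stage, and along the path C6-C2 and N5-C4 change together. C4-C2 has made 60% of its change in bond order at the transition state, C6-C2 has made 39% of its change in bond order, and N5-C4 has made 36% of its change in bond order. On average the three forming and breaking bonds stand at 45% of their change in bond order. As to where the saddle point sits on the path, the blind forecast that the transition state would be central holds: the transition state is central.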